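`CCC[C:9]([CH:5]=[CH2:7])=[CH2:4].O=[N+]([O-])[CH:6]=[CH2:3]`

A propyl chain sits on C9, one of the two inner carbons of the diene unit in `CCC[C:9]([CH:5]=[CH2:7])=[CH2:4]`. C5 is the other inner carbon and carries a hydrogen, while C4 and C7 are methylene ends. In `O=[N+]([O-])[CH:6]=[CH2:3]` the nitro group sits on C6, and the other alkene carbon, C3, is a methylene end. The step as drawn is `CCC[C:9]([CH:5]=[CH2:7])=[CH2:4].O=[N+]([O-])[CH:6]=[CH2:3]>>CCC[C:9]1=[CH:5][CH2:7][CH2:3][C@@H:6]([N+](=O)[O-])[CH2:4]1`. The step drawn here, read from left to right, is a Diels-Alder reaction.

C7-C3 and C4-C6 are the two new bonds. C5-C9 rises to a double bond, and C9-C4, C7-C5 and C3-C6 each drop to a single bond. The ring of the product holds six carbons, with the propyl chain on the alkene carbon C9 and the nitro group on C6; C4 lies between these two positions. At the saddle point the reacting atoms form a ring of six atoms, and the arrangement is exo. This saddle point and the minima on both sides were optimised at B3LYP-D3(BJ)/def2-SVP, while M06-2X/6-311+G(d,p) and ωB97X-D/6-311+G(d,p) enter as single points on those geometries. Two questions are open. What does each of these two levels do to the barrier? And how high does the barrier stand at each of the three?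

Unless something else is named, an energy here is an electronic energy at B3LYP-D3(BJ)/def2-SVP in the gas phase and a barrier is counted from the separated molecules. In electronic energy in the gas phase, the change from B3LYP-D3(BJ)/def2-SVP to M06-2X/6-311+G(d,p)//B3LYP-D3(BJ)/def2-SVP raises the barrier, counted from the separated molecules, by 4.3 kcal/mol. Then, in electronic energy in the gas phase, the change from B3LYP-D3(BJ)/def2-SVP to ωB97X-D/6-311+G(d,p)//B3LYP-D3(BJ)/def2-SVP raises the barrier, counted from the separated molecules, by 6.1 kcal/mol. Set out level by level, the barrier in electronic energy above the separated molecules in the gas phase, always with the saddle point and the minima on both sides as optimised at B3LYP-D3(BJ)/def2-SVP, comes to 7.9 kcal/mol at B3LYP-D3(BJ)/def2-SVP, 12.2 kcal/mol at M06-2X/6-311+G(d,p) and 14.0 kcal/mol at ωB97X-D/6-311+G(d,p).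

What energy separates the two sides of the step? The calculation arrives at a reaction energy that comes to -53.5 kcal/mol in electronic energy between the separate, relaxed molecules of the two sides at B3LYP-D3(BJ)/def2-SVP in the gas phase. Next comes a reaction energy that comes to -53.3 kcal/mol in electronic energy between the separate, relaxed molecules of the two sides at M06-2X/6-311+G(d,p)//B3LYP-D3(BJ)/def2-SVP in the gas phase. The third entry is a reaction energy that comes to -54.2 kcal/mol in electronic energy between the separate, relaxed molecules of the two sides at ωB97X-D/6-311+G(d,p)//B3LYP-D3(BJ)/def2-SVP in the gas phase.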